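A: A benzene ring is fused to a six-membered ring holding two nitrogens, and together they make a quinazoline. The benzene part carries two methoxy groups and the other ring carries an amino group. The carbon between the two quinazoline nitrogens is bonded to a nitrogen of a second six-membered ring, a diamine ring, which is fused in turn to a cyclohexane.

`n1c(N)c2cc(OC)c(cc2nc1N1C[CH2:5][N:4]([C:3](=[O:1])[CH3:2])[C@@H:6]2[C@H]1CCCC2)OC`

B: The moving part is C3-N4, which ties the acetyl group to the other nitrogen of the diamine ring. C3 holds O1 and the methyl C2, while N4 holds C5, a methylene, and C6, a methine at the ring fusion. The motion is a rotation about the bond from carbon to nitrogen in a tertiary amide.

A: Where do the values come from?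

B: The source of the structures and energies is a neural network potential, OrbMol v2.

A: Tell me about the forecast.

B: A forecaster went first, given the drawing, the kind of step and a note on the starting form, and no number. The forecaster reasoned that O1 was a smaller neighbour than the methyl C2, so the branched C6 ought to take the oxygen side and leave the slimmer C5 facing the methyl. The start had the opposite arrangement, with C6 pressed against C2, and the end was therefore placed a little lower, though the forecaster allowed the ring to relieve most of that strain by holding the fusion bond on C6 roughly at right angles to the amide plane. The barrier was traced mainly to lost conjugation between the nitrogen lone pair and the carbonyl, with nothing around the molecule to stabilise its polar form, and it was trimmed a little as twisting eased the crowding at N4. The distant aminoquinazoline was given little influence. At the saddle point the forecaster had the nitrogen pyramidalising and C3-N4 giving up its partial double-bond character and stretching.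

A: What did the path do around the bond?

B: The side of O1 is held by C5 at the outset and by C6 at the finish. At the outset the dihedral angle O1-C3-N4-C5 is about 20°, at the top 65°, at the finish about 160°. The torsion O1-C3-N4-C6 is about 170° at the outset, -66° at the top and about 5° at the finish.

A: And the shape at the saddle point?

B: At the top C5 and C6 straddle the carbonyl plane and lean toward O1. At the top C3-N4 comes to 1.44 Å; it is 1.38 Å at the outset and 1.37 Å at the finish. The sum of the three bond angles at N4 is 352° at the outset, about 340° at the top and 355° at the finish. At the top C3-O1 stands at 1.21 Å; it is 1.22 Å at the outset and 1.22 Å at the finish. C3-C2 is 1.51 Å at the outset, 1.50 Å at the top and 1.52 Å at the finish. On the axis at the saddle point the forecaster gave 1.45 Å, which is 0.01 Å too long.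

A: Now the energy profile.

B: Barriers count from the starting minimum, as gas-phase electronic energy, unless noted.

B: This step has a barrier of 11.3 kcal/mol in electronic energy.

B: The path was traced from a single initial conformer.

B: On the barrier in electronic energy the forecaster offered 15.5 kcal/mol, which is 4.2 kcal/mol too high. The step also carries a barrier of 10.8 kcal/mol in free energy (298 K, one atmosphere, low modes after Grimme), and the finish faces a return barrier of 13.1 kcal/mol in electronic energy.

A: How do the two ends compare?

B: The end lies 1.8 kcal/mol below the start in electronic energy. The free energy of the step at 298 K comes to -1.5 kcal/mol. The guess of -0.7 kcal/mol for end minus start in electronic energy ended up 1.1 kcal/mol too high.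

A: What reference stands behind these values?

B: OrbMol v2 mimics ωB97M-V/def2-TZVPD.

A: Does the bond have a second route?

B: Just one of the two ways over the top was followed.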